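The forecaster could see the two drawn structures, the list of bonds that change, and the method that was to be used; it could see no energy, no distance and no bond order. The reactant is `[H]/N=[CH:2]\[NH:6]/[C:8](N)=[C:9](\C)N` and the product is `[H]/N=[CH:2]\[C@@:9](C)(N)/[C:8](N)=[N:6]/[H]`. In the reactant, C2 carries an imine nitrogen and a hydrogen and is bonded to N6. N6 is bonded to C8, which bears an amino group, and C8 is doubly bonded to C9, which bears a methyl group and a second amino group. In the product, C2 sits on C9, which has become a carbon with four single bonds. The bond C9-C2 forms, the bond N6-C2 breaks, N6-C8 rises to a double bond, and C8-C9 drops to a single bond. The reacting atoms C2, N6, C8 and C9 form a ring of four atoms at the transition state.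

The forecaster reasoned that this is a thermal shift of a carbon group between the two ends of an enamine unit. It reasoned that a shift through a four-membered arrangement would lack the orbital assistance available to shifts over a longer chain, so the barrier was expected to be high. The forecaster thought that the amino groups and the imine nitrogen would allow some charge separation at the transition state, and that this would soften the barrier somewhat. The substituents on C9 were expected to help little. The forecaster judged that the product would exchange an extended conjugated system for an isolated imine next to a saturated carbon, so the step should come out close to thermoneutral. From that balance the forecaster inferred that the transition state would lie in the middle of the path. Both changing bonds to C2 were expected to be stretched beyond ordinary single-bond lengths at the saddle point.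

The geometry comes before the energies. The optimised saddle point is characterised by a single imaginary frequency of 489i cm-1. In that mode, C9-C2 makes up 52% of the stretching of the two forming and breaking bonds in the imaginary mode, and N6-C2 makes up 48% of the stretching of the two forming and breaking bonds in the imaginary mode. The new bond ends as a C9-C2 distance of 1.53 Å at the product end of the path, and the saddle point shows a C9-C2 distance of 1.89 Å at the transition state. The forecast of 2.10 Å for C9-C2 was 0.21 Å too long. The bond that is given up starts from an N6-C2 distance of 1.38 Å at the reactant end of the path, and the calculation finds an N6-C2 distance of 1.60 Å at the transition state. On this second distance, the forecast of 1.90 Å for N6-C2 was 0.30 Å too long.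

How far the electrons have moved is a separate question from the distances. For this purpose, charges are IAO charges and bond orders are Wiberg bond orders in the IAO basis, at B3LYP-D3(BJ)/def2-SVP. The two bonds to C2 have a bond order of 0.54 for C9-C2 at the transition state and a bond order of 0.73 for N6-C2. The backbone of the ring has a bond order of 1.45 for N6-C8 and a bond order of 1.04 for C8-C9. Expressed as progress, C9-C2 stands at 57% of its change in bond order, while N6-C2 stands at 38% of its change in bond order. C9-C2 is further along than N6-C2 at the transition state. On average the two forming and breaking bonds stand at 47% of their change in bond order at the transition state, and the same analysis yields a synchronicity of 0.80 at the transition state. The path has a single stage. As to where the saddle point lies, the blind forecast that the transition state would be central holds: the saddle point is central.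

The charges on the migrating carbon can be followed as well: the calculation has C2 with a charge of 0.12 e at the reactant end of the path and C2 with a charge of 0.11 e at the transition state.

The energies remain. A convention is needed here: what follows is electronic energy at ωB97M-V/def2-TZVP on geometries from B3LYP-D3(BJ)/def2-SVP in the gas phase wherever nothing else is named, with each barrier counted from the minimum at the reactant end of the path. The two minima are separated by a reaction energy in electronic energy between the minima at the two ends of the path at ωB97M-V/def2-TZVP//B3LYP-D3(BJ)/def2-SVP in the gas phase that comes to -1.1 kcal/mol. The climb to the four-membered saddle point is a barrier in electronic energy above the minimum at the reactant end of the path at ωB97M-V/def2-TZVP//B3LYP-D3(BJ)/def2-SVP in the gas phase that comes to 51.7 kcal/mol. The blind forecast of 40.0 kcal/mol for the barrier in electronic energy above the minimum at the reactant end of the path at ωB97M-V/def2-TZVP//B3LYP-D3(BJ)/def2-SVP in the gas phase was 11.7 kcal/mol too low.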